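Study notes, one step. Start with the groups on the reacting atoms: each molecule carries an amino group on a carbon of a carbon-carbon double bond, and the second molecule also has a hydroxyl group on the neighbouring carbon. The step as drawn: `C=[C:5](C)[NH2:1].N/[CH:7]=[CH:6]\O>>C=[C:5](C)[C@H:6](O)[CH:7](N)[NH2:1]`. Sorted by what happens to the bonds, this step stands with steps that start from two molecules, from a public data set, recomputed at one level, in which likewise a carbon-carbon bond forms, a carbon-nitrogen bond forms, a carbon-nitrogen bond breaks and a carbon-carbon double bond becomes a single bond. Of a structure only the changing bonds, and which of them have an atom in common, decide on membership; 10 non-hydrogen atoms is the largest member's size.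

Take `C=[C:5](C)[NH2:1]`, a propene skeleton with an amino group, four non-hydrogen atoms in all. Its middle carbon C5 bears the amino nitrogen N1, a methyl group and a doubly bonded methylene end. In `N/[CH:7]=[CH:6]\O`, also four non-hydrogen atoms, C6 and C7 share the double bond. C6 bears the hydroxyl group and one hydrogen, C7 an amino group and one hydrogen. Between these two molecules four bonds change. C5-C6 forms and joins the two carbon skeletons. N1-C7 forms. C5-N1 breaks. C6-C7 drops to a single bond. At the saddle point N1, C5, C6 and C7 make up a ring of four atoms. What is new in `C=[C:5](C)[C@H:6](O)[CH:7](N)[NH2:1]`: C5 bears C6 in the place of N1, C7 bears two amino groups and one hydrogen, and C6, with its hydroxyl group, one hydrogen, C5 and C7, is a stereocentre as drawn.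

In this class two molecules meet at the saddle point; level, geometries and harmonic frequencies: B3LYP-D3(BJ)/def2-SVP; ideal gases, 298.15 K, 1 atm each; barriers count from the separated molecules. Three terms lead from the electronic barrier to the free energy of activation: zero-point energy, thermal enthalpy, and minus the temperature times the entropy, each as a change. The electronic barrier of this step, 61.0 kcal/mol, becomes 73.6 kcal/mol in free energy: the correction amounts to +12.6 kcal/mol. Two molecules become one unit at the saddle point, so free motion turns into vibration: the entropy term alone comes to +13.5 kcal/mol. Over 210 counted steps of the class: a median correction of +14.1 kcal/mol, +12.6 kcal/mol to +15.5 kcal/mol for four in five; this step's correction lies at the lower end of that range. With only the electronic barrier of a further step in hand: add 14.1 kcal/mol, keep 1.5 kcal/mol as margin; at least four of five counted steps lay inside. The rule's answer for this step is 75.1 kcal/mol, the calculated barrier 73.6 kcal/mol; they part by 1.5 kcal/mol: inside the margin.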